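Let us put the step on the board and look at it for a while: `O=C[C:2]1=[C:1](c2ccccc2)[CH2:4][O:9][C:7](=O)[CH2:3]1>>O=C[C:2]([C:1](c1ccccc1)=[CH2:4])=[CH2:3].O=[C:7]=[O:9]`. The forecaster thought of a single event here, a ring that would open at two bonds at once. As drawn, from left to right, this step is a retro-hetero-Diels-Alder loss of carbon dioxide from a 3,6-dihydro-2-pyranone to a diene.

We read the left side slowly. The reactant holds a six-membered ring. Going round it we meet C1, C2, C3, C7, O9 and C4, with a double bond between C1 and C2. C1 carries the phenyl group, C2 carries the formyl group, and C7 carries the carbonyl oxygen. C3 and C4 are methylene carbons. On the right side of the arrow stand a diene and carbon dioxide. C3-C7 and C4-O9 break. C3-C2, C1-C4 and O9-C7 rise to a double bond, and C2-C1 drops to a single bond.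

The forecaster pictured a single transition state with both bonds partly broken. It reasoned that the carbon-oxygen bond should be the weaker of the two, and, mistakenly, that the phenyl group on C1 should spread the partial charge developing at C4; in fact C1 is the middle carbon of the allyl unit, so that charge can spread to C2 but not into the phenyl group. The forecaster judged the carbon-carbon bond to be stiffer, and it expected C3-C7 to be the longer bond at the transition state but the less advanced one. The forecaster argued that the phenyl and formyl groups should lower the barrier by stabilising the diene character forming in the ring. It reasoned that the release of a very stable small molecule and the entropy gain of fragmentation should ease the free-energy barrier as well. The transition state should be central, resembling neither side.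

Now we turn to the calculation and take one question at a time. We fix our convention here: energies are given in free energy (low modes after Grimme, 1 atm) at PBE0-D3(BJ)/def2-TZVP//B3LYP-D3(BJ)/def2-SVP in the gas phase, unless something else is named, and a barrier is counted from the reactant at its lowest located minimum. Across the whole step the calculation gives a -6.3 kcal/mol reaction energy in free energy (low modes after Grimme, 1 atm) between the separate, relaxed molecules of the two sides at PBE0-D3(BJ)/def2-TZVP//B3LYP-D3(BJ)/def2-SVP in the gas phase. For the climb we have a barrier of 46.3 kcal/mol in free energy (low modes after Grimme, 1 atm) above the reactant at its lowest located minimum at PBE0-D3(BJ)/def2-TZVP//B3LYP-D3(BJ)/def2-SVP in the gas phase. The blind forecast of 31.0 kcal/mol for the barrier in free energy (low modes after Grimme, 1 atm) above the reactant at its lowest located minimum at PBE0-D3(BJ)/def2-TZVP//B3LYP-D3(BJ)/def2-SVP in the gas phase lies 15.3 kcal/mol under the calculated value.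

Next we go to the geometry of the saddle point, which carries a single imaginary frequency of 580i cm-1. On the motion in that mode, C3-C7 makes up 66% of the stretching of the two breaking bonds in the imaginary mode, and C4-O9 makes up 34% of the stretching of the two breaking bonds in the imaginary mode. We take the two stretched bonds one by one, starting with the carbon-carbon bond. The optimised structures have C3-C7 at 1.51 Å at the reactant end of the path and C3-C7 at 1.79 Å at the transition state. The forecast of 2.25 Å for C3-C7 is 0.46 Å longer than the calculated value. Now the carbon-oxygen bond, where the structures show C4-O9 at 1.42 Å at the reactant end of the path and C4-O9 at 2.19 Å at the transition state. The forecast of 2.10 Å for C4-O9 is 0.09 Å shorter than the calculated value and counts as a hit.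

Lengths alone leave us asking how far each bond has come, so we write the bond orders up beside them. Here the bond orders are of Wiberg's kind, in the IAO basis and the charges are IAO charges, at B3LYP-D3(BJ)/def2-SVP. For the two breaking bonds the saddle point has C3-C7 with a bond order of 0.59 at the transition state and C4-O9 with a bond order of 0.28. Around the carbon chain of the coming diene we find C3-C2 with a bond order of 1.29, C1-C4 with a bond order of 1.46 and C2-C1 with a bond order of 1.32. Within the departing carbon dioxide unit we have O9-C7 with a bond order of 1.52.

Where does that put each breaking bond on its own road? C3-C7 has covered 39% of the way to its product bond order, while C4-O9 has covered 70% of the way to its product bond order. At the transition state, C4-O9 is further along than C3-C7. How do the changes run along the whole path? Along the path the bonds change in one stage, and along the path C3-C7 lags behind C4-O9. The saddle point also carries a synchronicity of 0.72 at the transition state. On average the two breaking bonds stand at 55% of their change in bond order at the transition state. The blind forecast that the transition state would be central holds: this is a central transition state.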